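Let us put the step on the board: `CO/[C:8]([C:9](=[OH+])[CH:5]=[CH2:6])=[CH:2]\C(C)(C)C>>CO[C:8]1=[C:9](O)[CH+:5][CH2:6][C@@H:2]1C(C)(C)C`.

We begin with the bonds. One bond has to be made, C6-C2, and the drawing breaks none. Three double bonds of the left-hand structure are involved as well: C6-C5 drops to a single bond, C8-C2 drops to a single bond, and so does the bond from C9 to its oxygen, while C8-C9 rises to a double bond. C6 and C2 are the two ends of the carbon chain, so a ring closes. Counting around the right-hand structure, we find a five-membered ring. The methoxy group stays on C8 and the tert-butyl group stays on C2. The formal positive charge stands on the oxygen at C9 in the reactant and on C5 in the product.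

The step drawn here, read from left to right, is a Nazarov cyclisation.

Now the questions we want to put to this step. How high is the saddle point between these two structures? Which number do we write beside the word barrier, and does that number stay put when we change the level of theory? And where does the step end, measured against its start?

For the numbers we need a convention: unless something else is named, an energy here is an electronic energy at ωB97M-V/def2-TZVP on geometries from B3LYP-D3(BJ)/def2-SVP in the gas phase, and a barrier is counted from the reactant at its lowest located minimum. With that settled, our step has a 15.4 kcal/mol barrier in electronic energy above the reactant at its lowest located minimum at ωB97M-V/def2-TZVP//B3LYP-D3(BJ)/def2-SVP in the gas phase.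

What do the other levels give for this same saddle point? Keeping the structures of the saddle point and of the minima on both sides as B3LYP-D3(BJ)/def2-SVP gave them, the barrier in electronic energy above the reactant at its lowest located minimum in the gas phase is 14.4 kcal/mol at B3LYP-D3(BJ)/def2-SVP, 16.0 kcal/mol at B3LYP/6-31G(d), 12.8 kcal/mol at PBE0-D3(BJ)/def2-TZVP, 15.6 kcal/mol at ωB97X-D/def2-TZVP and 15.4 kcal/mol at ωB97M-V/def2-TZVP.

Let us go along that row entry by entry. For the first entry, set against B3LYP-D3(BJ)/def2-SVP, B3LYP/6-31G(d)//B3LYP-D3(BJ)/def2-SVP raises the barrier, counted from the reactant at its lowest located minimum, by 1.6 kcal/mol, both in electronic energy in the gas phase. Moving to the next one, set against B3LYP-D3(BJ)/def2-SVP, PBE0-D3(BJ)/def2-TZVP//B3LYP-D3(BJ)/def2-SVP lowers the barrier, counted from the reactant at its lowest located minimum, by 1.6 kcal/mol, both in electronic energy in the gas phase. And for the third, set against B3LYP-D3(BJ)/def2-SVP, ωB97X-D/def2-TZVP//B3LYP-D3(BJ)/def2-SVP raises the barrier, counted from the reactant at its lowest located minimum, by 1.2 kcal/mol, both in electronic energy in the gas phase.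

That leaves the far side of the saddle point, where the ring stands closed. The step has a reaction energy in electronic energy between the minima at the two ends of the path at B3LYP-D3(BJ)/def2-SVP in the gas phase that comes to -25.9 kcal/mol. The step also has a reaction energy in electronic energy between the minima at the two ends of the path at ωB97M-V/def2-TZVP//B3LYP-D3(BJ)/def2-SVP in the gas phase that comes to -29.0 kcal/mol.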